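How far does the barrier of this step depend on the kind of calculation, and what should I allow for on a next one?

Let us read the groups off the drawing first: `[CH:5]#[N+:2][CH2-:1].C1COC([C:8]#[CH:3])O1>>C1COC([C:8]2=[CH:3][CH2:1][N:2]=[CH:5]2)O1`.

As drawn, from left to right, this step is a 1,3-dipolar cycloaddition of a nitrile ylide to an alkyne.

In `[CH:5]#[N+:2][CH2-:1]` the atoms run in a chain from C5 through N2 to C1. C5 bears one hydrogen and a triple bond to N2, N2 carries the formal positive charge, and C1 is a methylene end with the formal negative charge. In `[CH:3]#[C:8]C1OCCO1` the triple bond joins C3, which bears one hydrogen, to C8. C8 bears a five-membered ring with two oxygen atoms, attached through the ring carbon that stands between those oxygens. Two bonds form: C5-C8 joins one end of the chain to the substituted alkyne carbon, and C1-C3 joins the methylene end to the carbon bearing hydrogen. New in the product is a second five-membered ring, made of C8, C3, C1, N2 and C5. C8-C3 is a double bond there, N2 and C5 share a double bond, and the product carries no formal charge.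

Electronic energies in the gas phase, barriers from the complex of the two partners; both levels on geometries from B3LYP-D3(BJ)/def2-SVP.

Between B3LYP-D3(BJ)/def2-SVP and ωB97M-V/def2-TZVP this step's barrier moves by +0.8 kcal/mol: from 8.7 kcal/mol to 9.5 kcal/mol.

Its class, 42 steps computed alike, has a median of +1.2 kcal/mol for that change, with eight of ten from +0.4 kcal/mol to +1.8 kcal/mol: this step lies inside that span.

With the median of the class added, the barrier at B3LYP-D3(BJ)/def2-SVP met the one at ωB97M-V/def2-TZVP within 0.8 kcal/mol in eight of ten or more of the counted steps; the same sum and allowance serve for a next step computed alike.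

Taken as it is, this step's barrier at B3LYP-D3(BJ)/def2-SVP misses the one at ωB97M-V/def2-TZVP by 0.8 kcal/mol; the sum with the median, 9.9 kcal/mol, is 0.4 kcal/mol off, within the allowance.

This step is one of the 42 steps counted.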